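Start with the drawing, and with what sits on the reacting atoms: `C[Si:2](C)(C)[C:1](c1cc(F)cc(F)c1)=[O:8]>>C[Si:2](C)(C)[O:8][C:1]c1cc(F)cc(F)c1`. As drawn, from left to right, this step is a 1,2-shift of silicon from carbon to oxygen in an acylsilane. What do you find at C1 on the left? Three neighbours: Si2, which also carries three methyl groups; O8, joined through a double bond; and a benzene ring with two fluorine atoms, both meta to C1. And at O8? It has C1 as its one neighbour, a carbonyl oxygen as drawn. Now turn to the right-hand side. Which bonds differ between the two structures? Si2-C1 breaks and Si2-O8 forms: silicon passes from C1 to O8, and O8 becomes the link between Si2 and C1. C1-O8 drops to a single bond. What remains at C1? Two neighbours, O8 and the fluorinated ring, and no hydrogen: you are looking at a neutral carbene carbon, drawn with just two bonds. The product is a carbene, and it has the same atoms as the acylsilane on the left.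

One level serves throughout, B3LYP-D3(BJ)/def2-SVP, and the energies are electronic; each barrier stands above the reactant at its lowest located minimum; a solvent model enters by single points alone, on the geometries optimised in the gas phase. This step has a barrier of 36.1 kcal/mol in the gas phase and one of 37.0 kcal/mol in a conductor-like polarizable continuum model of toluene: the change of medium shifts the barrier by +0.9 kcal/mol. In the class as counted, 105 steps, the same change of medium shifts the barrier by +0.5 kcal/mol in the median, and by +0.1 kcal/mol to +0.9 kcal/mol in eight of ten; this step is one of the counted; it lies at the upper edge of that span. When a further step of the class is taken up, to get the barrier in the conductor-like model of toluene, add 0.5 kcal/mol to the one in the gas phase; the margin that goes with the estimate is 0.4 kcal/mol, the span's greatest distance from the median; the margin tells how well the one medium's barrier can stand in for the other's, nothing on the continuum model's accuracy; more than half of the median shift is margin here (0.4 kcal/mol of 0.5 kcal/mol): the direction carries to a further step, the size much less so. Carried out on this step, the rule gives 36.1 kcal/mol plus 0.5 kcal/mol, that is 36.6 kcal/mol, while the conductor-like model of toluene gives 37.0 kcal/mol; the gap, 0.4 kcal/mol, lies inside the margin; the barrier in the gas phase, left as it is, lies 0.9 kcal/mol from the value computed in the conductor-like model of toluene.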